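`CC[C:8]([CH:6]=[CH2:7])=[CH2:3].N#C/[CH:9]=[CH:1]/Cl`

On seeing the two structures, the forecaster thought of a ring closure in which both new bonds would form in a single event. The forecaster reasoned that the cyano group should pull electron density out of the alkene, and that the chlorine should do the same through the sigma frame. The diene was therefore expected to give electrons and the alkene to take them. The forecaster judged that the ethyl group on C8 should help the diene a little in that role.

What did this mean for the two new bonds? The forecaster argued that the cyano group would polarise the alkene, so that the two bonds should not be equally developed at the saddle point. The carbon remote from the cyano group was expected to carry the greater share of the empty orbital. The bond to that carbon should therefore be the shorter of the two, and the bond to the cyano-bearing carbon was expected to be the longer one.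

How high would the climb be, and where on the path would its top lie? The forecaster expected a barrier in the usual range for an alkene of this kind meeting an alkyl-substituted diene. It reasoned that the value should lie somewhat above a very good case, since the chosen orientation would not pair the greatest orbital coefficients. The forecaster pictured the new bonds as partly made at the top, and the transition state was guessed to be central.

Now the names of the two molecules: partner A is `[CH2:7]=[CH:6][C:8](=[CH2:3])CC`, which bears C3, C6, C7 and C8, and partner B is `N#C/[CH:9]=[CH:1]/Cl`, which bears C1 and C9. The whole change is `CC[C:8]([CH:6]=[CH2:7])=[CH2:3].N#C/[CH:9]=[CH:1]/Cl>>CC[C:8]1=[CH:6][CH2:7][C@H:1](Cl)[C@@H:9](C#N)[CH2:3]1`. As drawn, C7-C1 forms and C3-C9 forms, so a six-membered ring closes in the product `CCC1=CC[C@H](Cl)[C@@H](C#N)C1`. The reacting atoms make a ring of six atoms at the exo saddle point, and the path runs in one stage.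

How long are the two new bonds at the top? The optimised saddle point has C7-C1 at 2.15 Å at the transition state. On this distance, the forecast of 2.18 Å for C7-C1 was 0.03 Å too long, which counts as a hit. The other contact is found as C3-C9 at 2.41 Å. The forecast of 2.32 Å for C3-C9 was 0.09 Å too short, which counts as a hit.

How high is the top? A word on conventions comes in here: unless something else is named, an energy here is an electronic energy at ωB97M-V/def2-TZVP on geometries from B3LYP-D3(BJ)/def2-SVP in the gas phase, and a barrier is counted from the separated molecules. A look at several methods on one geometry: with the saddle point and the minima on both sides kept as optimised at B3LYP-D3(BJ)/def2-SVP, the barrier in electronic energy above the separated molecules in the gas phase comes to 12.5 kcal/mol at B3LYP-D3(BJ)/def2-SVP, 22.8 kcal/mol at B3LYP/6-31G(d), 12.0 kcal/mol at B3LYP-D3(BJ)/6-31G(d), 16.2 kcal/mol at B3LYP-D3(BJ)/def2-TZVP and 19.7 kcal/mol at ωB97M-V/def2-TZVP. For the height itself, the blind forecast of 20.0 kcal/mol for the barrier in electronic energy above the separated molecules at ωB97M-V/def2-TZVP//B3LYP-D3(BJ)/def2-SVP in the gas phase was 0.3 kcal/mol too high, which counts as a hit.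

How far along the path does the top stand? For what comes next, the bond orders are of Wiberg's kind, in the IAO basis and the charges are IAO charges, at B3LYP-D3(BJ)/def2-SVP. In the computed structure C7-C1 has covered 40% of the way to its product bond order at the transition state, and C3-C9 has covered 29% of the way to its product bond order. Over both, the two forming bonds have made 34% of their change in bond order on average. As to the position, the blind forecast that the transition state would be central does not hold: this is an early transition state.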